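What sits at the reacting atoms? In acetamidine, `[H]/N=[C:7](/C)[NH2:9]`, C7 is the carbon of a carbon-nitrogen double bond: it carries a methyl group, the doubly bonded nitrogen with its hydrogen, and the amino nitrogen N9 with two hydrogens of its own. In propane, `C[CH2:3]C`, C3 is the central, saturated carbon: it carries two methyl groups, H3 and one further hydrogen.

What does the step look like as a whole? As drawn, it reads `[H]/N=[C:7](/C)[NH2:9].C[CH2:3]C>>[H]/N=[C:7](/C)[CH:3](C)C.[NH3:9]`.

A carbon-carbon bond forms, a hydrogen-nitrogen bond forms, a carbon-hydrogen bond breaks and a carbon-nitrogen bond breaks: this step and the other members of its class, steps that start from two molecules, taken from a public data set and computed anew, share this pattern of bonds. The class takes in which changing bonds share an atom and leaves out all else in a structure; in size the members go up to 10 non-hydrogen atoms.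

Which bonds are these between the named atoms? On the side of acetamidine, C7-N9 breaks, and on the side of propane, C3-H3 breaks. The new bonds cross between the two molecules: C3-C7 forms between the two carbons, and H3-N9 forms between the hydrogen from propane and the amino nitrogen.

Which ring do the reacting atoms make? At the saddle point, C3, C7, N9 and H3 form a ring of four atoms.

What is new in the products? In `[H]/N=[C:7](/C)[CH:3](C)C`, C7 now bears C3, with its two methyl groups, where the amino nitrogen stood. N9 now bears the former H3 as its third hydrogen and comes away as ammonia, `N`.

Geometries from B3LYP-D3(BJ)/def2-SVP; on them electronic energies in the gas phase, barriers from the separated molecules.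

Between B3LYP-D3(BJ)/def2-SVP and ωB97M-V/def2-TZVP this step's barrier moves by +4.9 kcal/mol: from 82.1 kcal/mol to 87.0 kcal/mol. Of its class 130 steps are computed alike: for them that move has a median of +4.6 kcal/mol, and eight of ten lie between +3.1 kcal/mol and +6.4 kcal/mol: this step lies inside that span. What carries over to a next step computed alike is the barrier at B3LYP-D3(BJ)/def2-SVP plus the class's median, with an allowance of 1.8 kcal/mol, as an estimate of the barrier at ωB97M-V/def2-TZVP: it held in eight of ten or more of these steps. With nothing added this step's barriers at B3LYP-D3(BJ)/def2-SVP and at ωB97M-V/def2-TZVP lie 4.9 kcal/mol apart; the class's median added gives a sum of 86.7 kcal/mol, 0.3 kcal/mol away: within the allowance. This step belongs to the 130 steps counted.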